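`C[Si:2](C)(C)[CH2:7][C:8](c1cc(F)cc(F)c1)=[O:6]`

Start with what sits around the reacting atoms. Si2 carries three methyl groups, and its fourth bond goes to C7, a methylene carbon. C7 is joined to C8, the carbon of a ketone. C8 holds O6 by a double bond and also carries an aromatic ring with two fluorines, both meta to the point where the ring joins C8. The whole reaction as drawn is `C[Si:2](C)(C)[CH2:7][C:8](c1cc(F)cc(F)c1)=[O:6]>>C[Si:2](C)(C)[O:6][C:8](c1cc(F)cc(F)c1)=[CH2:7]`.

Reading across the arrow, there is one molecule on the left and one on the right, with the same atoms in both, so this is an isomerisation. The left side is a ketone with a trimethylsilyl group on the carbon next to the carbonyl. The right side is a silyl enol ether with a methylene end. C7 and O6 are both direct neighbours of C8, so the silyl group has to get from one neighbour of C8 to the other. Neither drawn structure has a bond between Si2 and C8. No hydrogen changes place: C7 has two hydrogens on both sides of the arrow. The fluorinated ring stays on C8 throughout the drawing, untouched. For anyone planning to handle this compound, the practical question is plain: how high is the pass for this silicon transfer?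

Each number in a solvent rests on single points at the gas-phase geometries, in electronic energy at B3LYP-D3(BJ)/def2-SVP, and is set against the gas phase; the barrier is counted from the minimum at the reactant end of the path; up to 0.5 kcal/mol counts as about the same. For the transfer of Si2 from C7 to O6, the calculation finds a barrier of 34.2 kcal/mol in the gas phase. In acetonitrile the conductor-like model raises the barrier by 1.6 kcal/mol and SMD raises it by 1.3 kcal/mol. In toluene the conductor-like model raises the barrier by 0.8 kcal/mol and SMD raises it by 0.6 kcal/mol. Acetonitrile leaves the barrier 0.8 kcal/mol above where toluene leaves it, both in the conductor-like model. Charges are IAO charges. The labelled atoms as drawn are Si2, the silicon of the trimethylsilyl group; C7, the methylene carbon; C8, the ketone carbon that bears the ring; and O6, the ketone oxygen: Si2-O6 forms, Si2-C7 breaks, C7-C8 rises to a double bond and C8-O6 drops to a single bond. Signs aside, the labelled atoms bear about as much charge at the transition state as at the reactant end of the path. In every 100 steps computed alike whose labelled atoms bear about as much charge, signs aside, at the transition state, acetonitrile in the conductor-like model lowers the barrier in 46, raises it in 18 and leaves it about the same in 36: this step belongs to the 18 with the higher barrier; in SMD acetonitrile raises this step's barrier.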